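What bonds change in the step `C/[N:7]=[N+:4](\C)[N-:3]C(=O)C(F)(F)F.COC(=O)C[C:8]#[CH:2]>>COC(=O)C[C:8]1=[CH:2][N:3](C(=O)C(F)(F)F)[N:4](C)[N:7]1C`, and how high is its barrier?

Two bonds have to form, N7-C8 and N3-C2, and no bond breaks as drawn. N7-N4 drops to a single bond, and C8-C2, a triple bond on the left of the arrow, stands as a double bond on the right.

One partner is a chain of three nitrogens, N3, N4 and N7. N4, in the middle, carries a methyl group and the formal positive charge. N3 carries the trifluoroacetyl group and the formal negative charge. N7 carries a methyl group and is double-bonded to N4. The other partner is a terminal alkyne: C2 carries the hydrogen, and C8 carries the methylene group that leads to the methyl ester.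

The two ends of the nitrogen chain, N3 and N7, meet the two ends of the carbon-carbon triple bond, C2 and C8, so a five-membered ring closes, running C8, C2, N3, N4, N7 and back to C8. The pairing as drawn is this: N3, with its acyl group, goes to C2, the carbon with the hydrogen, and N7, with its methyl group, goes to C8, the carbon with the side chain. The formal charges on N3 and N4 are gone in the product, where all three nitrogens are neutral and each has three single bonds. The trifluoroacetyl group and the ester group stand as drawn on both sides of the arrow. Both N7-C8 and N3-C2 form in the same step, and the height of its barrier is the next question.

Energies are electronic, at B3LYP-D3(BJ)/def2-SVP; the barrier is counted from the complex of the two partners; each number in a solvent rests on single points at the gas-phase geometries and is set against the gas phase; 0.5 kcal/mol or less counts as about the same. The calculation finds a barrier of 17.8 kcal/mol in the gas phase for this step. Acetonitrile raises the barrier by 2.8 kcal/mol in the conductor-like model and raises it by 2.8 kcal/mol in SMD. Toluene raises the barrier by 1.5 kcal/mol in the conductor-like model and raises it by 1.1 kcal/mol in SMD. Of the two solvents in the conductor-like model, acetonitrile gives the higher barrier, by 1.3 kcal/mol. The charges are IAO charges. The labelled atoms are the nitrogens N3, N4 and N7 of the chain and the alkyne carbons C2 and C8; at them N7-C8 and N3-C2 form, N7-N4 drops to a single bond, and C8-C2 goes from triple to double as drawn. Signs aside, the labelled atoms bear 0.27 e less charge at the transition state than at the reactant end of the path. Take 100 steps computed alike whose labelled atoms bear over 0.10 e less charge, signs aside, at the transition state: acetonitrile in the conductor-like model lowers the barrier in 31 of them, leaves it about the same in 35 and raises it in 34; this step is among the 34 with the higher barrier; in SMD acetonitrile raises this step's barrier.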